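`C[C:9]([CH3:3])=[CH:2][CH-:4][N+:6]#[C:8]C#N>>C[C:9](=[CH2:3])/[CH:2]=[CH:4]\[N:6]=[CH:8]\C#N`

`C[C:9]([CH3:3])=[CH:2][CH-:4][N+:6]#[C:8]CC#N>>C[C:9](=[CH2:3])/[CH:2]=[CH:4]\[N:6]=[CH:8]\CC#N`

Read from left to right, both reactions drawn here are of one class: each is a [1,6] shift of hydrogen from a methyl group, cis to the dipole on the far carbon of the vinyl group, to the nitrile carbon of a C-vinyl nitrile ylide, giving a 2-azatriene.

The single change between the two structures lies on C8: the cyano member carries a cyano group there, and the cyanomethyl member carries a cyanomethyl group, in which a methylene carbon stands between C8 and the cyano group. The rest of the two reactants is the same. Each is a nitrile ylide in which N6 bears a formal positive charge and is triply bonded to C8, while C4, bonded to N6, bears a formal negative charge. C4 is joined to C2, and C2 is double-bonded to C9, which carries two methyl groups. C3 is the carbon of one of these, and H3 is one of its hydrogens. In both reactions one bond forms and one breaks: H3-C8 forms and H3-C3 breaks. The group that differs is attached directly to C8, the atom that receives H3. As drawn, C3-C9 rises to a double bond, C2-C4 rises to a double bond, and C9-C2 drops to a single bond. Each product is a neutral azatriene, in which C8 bears the former H3 and the group from the reactant and is double-bonded to N6.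

The barriers are given in electronic energy, all of them at B3LYP-D3(BJ)/def2-SVP; a gap is called only where it is larger than 1.0 kcal/mol; for either member a barrier is the height above the reactant at its lowest located minimum; each structure is the one optimised in the gas phase, with the solvent model added by a single-point calculation. The barriers in the gas phase are 13.5 kcal/mol for the cyano member and 15.0 kcal/mol for the cyanomethyl member, a gap of 1.5 kcal/mol with the cyano member as the lower. In a conductor-like polarizable continuum model of acetonitrile, the cyano member has a barrier of 14.7 kcal/mol and the cyanomethyl member one of 17.3 kcal/mol; between the two lies a gap of 2.6 kcal/mol, the cyano member being the lower. The cyano member's barrier moves by +1.2 kcal/mol from the gas phase to the conductor-like model of acetonitrile, the cyanomethyl member's by +2.3 kcal/mol; taken as the cyanomethyl member's barrier less the cyano member's, the gap is +1.5 kcal/mol in the gas phase and +2.6 kcal/mol in the conductor-like model of acetonitrile, a move of 1.1 kcal/mol. Over 123 counted pairs, made of 113 reactions of this class, a gap moves by 0.2 kcal/mol in the median where a barrier moves by 1.1 kcal/mol (sizes alone), and by 0.6 kcal/mol or less in eight pairs of ten; taken over the 40 pairs whose gap is called in the gas phase: the same order in the conductor-like model of acetonitrile in 33, the other order in none, too close to call in 7; the class's count takes in this pair too. Where a further pair of the class comes in, the gap in the conductor-like model of acetonitrile is usually found within 0.6 kcal/mol of the gap in the gas phase; against a gap's 0.2 kcal/mol, a barrier's own median move is 1.1 kcal/mol: twice as much or more; the 0.6 kcal/mol comes from the spread of the gaps' moves and says nothing of the error of the continuum model. This pair's own move of the gap, 1.1 kcal/mol, lies beyond the 0.6 kcal/mol that covers eight cases of ten; the cyano member has the lower barrier in the gas phase and in the conductor-like model of acetonitrile alike: the order holds.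

How often such an estimate holds was counted on some computed cases of the class; for further cases it may hold less often.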